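`C1CC([C:5]([CH:1]=[C:7]=[O:2])=[O:8])C1.[CH2:9]=[O:3]>>C1CC([C:5]2=[CH:1][C:7](=[O:2])[O:3][CH2:9][O:8]2)C1`

`C1CC([C:5]([CH:1]=[C:7]=[O:2])=[O:8])C1.C[CH:9]=[O:3]>>C[C@H:9]1[O:8][C:5](C2CCC2)=[CH:1][C:7](=[O:2])[O:3]1`

Taken from left to right as drawn, the one reaction is a [4+2] cycloaddition of an alpha-oxoketene with a carbonyl compound to a 1,3-dioxin-4-one and so is the other.

Same in both: the left-hand side holds one alpha-oxoketene, where C5 bears O8 as a carbonyl oxygen and is singly bonded to C1, while C1 is doubly bonded to C7 and C7 is doubly bonded to O2. Its partner on that side is a carbonyl compound, with C9 doubly bonded to O3. The right-hand side of each reaction is a single molecule with a six-membered ring, running C5, C1, C7, O3, C9, O8 and back to C5. Two bonds are new there: O8-C9 and C7-O3. Three double bonds are gone: O8-C5 drops to a single bond, C1-C7 drops to a single bond, and C9-O3 drops to a single bond. C5-C1 rises to a double bond. Note to self: no atom pair bonded on the left-hand side ends up unbonded. The one difference between the members is on C9. In the hydrogen member, C9 carries two hydrogens on each side; in the methyl member, one of those hydrogens is a methyl group. C9 is itself an atom whose bonds change, so the group sits directly on such an atom: at the carbonyl carbon on the left-hand side, and at the ring carbon between O3 and O8 on the right-hand side.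

In the solvent model no structure is relaxed again: reactants and products stand as optimised in the gas phase; a reaction energy is, for both members, the difference between the separate, relaxed molecules of the two sides, left-hand side subtracted from right-hand side; which member has the lower, that is the more negative, reaction energy is said only for differences above 1.0 kcal/mol; the four reaction energies are electronic energies, computed at B3LYP-D3(BJ)/def2-SVP. In the gas phase, -36.9 kcal/mol is computed as the reaction energy of the hydrogen member, -32.9 kcal/mol as that of the methyl member; the difference comes to 4.0 kcal/mol, and the lower value belongs to the hydrogen member. In a conductor-like polarizable continuum model of toluene the hydrogen member shows a reaction energy of -36.4 kcal/mol, the methyl member one of -32.1 kcal/mol: the hydrogen member is lower in reaction energy by 4.3 kcal/mol. On paper, the methyl member's reaction forwards and the hydrogen member's backwards add up to an exchange, whose energy is the methyl member's reaction energy less the hydrogen member's. As the medium changes, the hydrogen member's reaction energy shifts by +0.5 kcal/mol, the methyl member's by +0.8 kcal/mol; that takes the difference from +4.0 kcal/mol to +4.3 kcal/mol: a change of 0.3 kcal/mol. From 468 reactions of this class 824 pairs were formed and counted: by size, reaction energies shift by 0.9 kcal/mol in the median and differences change by 0.3 kcal/mol; eight in ten differences change by no more than 0.6 kcal/mol; 551 pairs can be ranked in the gas phase, and in the conductor-like model of toluene the ranking is unchanged in 524, reversed in none and lost, as too close, in 27; that count includes this pair. On a further pair from this class, the difference in the conductor-like model of toluene can be put equal to the one in the gas phase, a rule that is off by 0.6 kcal/mol or less eight times out of ten; the lower member stays the lower in 524 of 551 pairs that can be ranked; the 0.3 kcal/mol of a difference compares with 0.9 kcal/mol for a reaction energy on its own: at least double; what is measured is the change of medium, not the error of the continuum model. The rule, applied to this pair, misses by 0.3 kcal/mol, within the 0.6 kcal/mol allowed; in the gas phase as in the conductor-like model of toluene, the lower reaction energy belongs to the hydrogen member.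

How often such an estimate holds was counted on some computed cases of the class; for further cases it may hold less often.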